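The reactant `[CH2:9]=[C:4](/[CH:5]=[CH:3]\[CH:11]=[CH:1]/[CH3:8])c1cccc(F)c1` is an open chain of conjugated carbon-carbon double bonds. Reading along the chain from its methyl end gives C8, C1, C11, C3, C5, C4 and C9, with double bonds drawn at C1-C11, C3-C5 and C4-C9. C8 is the methyl carbon, and H8 is one of its hydrogens. C4 carries a phenyl ring with fluorine in the meta position, and C9 is the terminal methylene group on C4. C5 stands directly next to C4 and bears one hydrogen. Two carbons of this chain can receive H8, and each choice defines one path.

In the one-seven hydrogen shift, H8-C8 breaks and H8-C9 forms. C8-C1, C11-C3 and C5-C4 each rise to a double bond, while C1-C11, C3-C5 and C4-C9 each drop to a single bond. The product is `[CH2:8]=[CH:1]/[CH:11]=[CH:3]\[CH:5]=[C:4](/[CH3:9])c1cccc(F)c1`, where C4 bears the ring and the new methyl group C9. In the one-five hydrogen shift, H8-C8 breaks as well and H8-C5 forms. C8-C1 and C11-C3 each rise to a double bond, C1-C11 and C3-C5 each drop to a single bond, and the methylene group on C4 is untouched. The product `[CH2:8]=[CH:1]/[CH:11]=[CH:3]\[CH2:5]C(=C)c1cccc(F)c1` has C5 as a saturated carbon between the aryl-bearing alkene and a diene unit.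

The forecaster reasoned that the one-five shift would lose conjugation at the newly saturated C5, and it expected the transition state to inherit some of that loss. The forecaster reasoned that the one-seven product would keep a conjugated triene joined to the fluorinated ring, and it expected that shift to run downhill. The forecaster thought that the aryl group on C4 would interfere with a hydrogen arriving at C5, and it expected the ring to stay clear of C9. The forecaster argued that the one-seven arrangement would give the migrating hydrogen better overlap. The forecaster expected that the one-seven hydrogen shift would have the lower barrier, and it guessed a value for the gap between the two barriers.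

Energies are given in electronic energy at ωB97M-V/def2-TZVP//B3LYP-D3(BJ)/def2-SVP in the gas phase, unless something else is named, and a barrier is counted from the reactant at its lowest located minimum. The blind forecast that the one-seven hydrogen shift to EZ-alkenes path would have the lower barrier holds: the barrier in electronic energy above the reactant at its lowest located minimum at ωB97M-V/def2-TZVP//B3LYP-D3(BJ)/def2-SVP in the gas phase on the one-seven hydrogen shift to EZ-alkenes path, 26.3 kcal/mol, is lower than that on the one-five hydrogen shift to Z-alkene path, 39.9 kcal/mol. As for the size of the separation, the blind forecast of 7.0 kcal/mol for the gap by which the one-seven hydrogen shift to EZ-alkenes path would lie below the other, both barriers taken in electronic energy above the reactant at its lowest located minimum at ωB97M-V/def2-TZVP//B3LYP-D3(BJ)/def2-SVP in the gas phase, came out 6.6 kcal/mol too small. In the calculation, the barrier in electronic energy above the reactant at its lowest located minimum at ωB97M-V/def2-TZVP//B3LYP-D3(BJ)/def2-SVP in the gas phase of the one-seven hydrogen shift to EZ-alkenes path lies 13.6 kcal/mol below that of the one-five hydrogen shift to Z-alkene path, and the one-seven hydrogen shift to EZ-alkenes path is favoured over the one-five hydrogen shift to Z-alkene path, of the paths computed.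

For the saddle points themselves, charges are IAO charges and bond orders are Wiberg bond orders in the IAO basis, at B3LYP-D3(BJ)/def2-SVP. How far has the migrating hydrogen travelled at each of them? H8-C5 has made 47% of its change in bond order at the transition state of the one-five hydrogen shift to Z-alkene path, and H8-C8 and H8-C5 are about equally far along at the transition state of the one-five hydrogen shift to Z-alkene path. The terminal carbon C9 receives the hydrogen on the other path: H8-C9 has made 48% of its change in bond order at the transition state of the one-seven hydrogen shift to EZ-alkenes path, and H8-C8 and H8-C9 are about equally far along at the transition state of the one-seven hydrogen shift to EZ-alkenes path. Across the pair, the transition state is central in both paths. The departing end of the journey, at C8, comes next: the two paths are about the same in the share of its change in bond order that H8-C8 has made, the charge on H8 and the charge on C8, all at the transition state. The two receiving carbons carry -0.21 e on C5 at the transition state of the one-five hydrogen shift to Z-alkene path and -0.33 e on C9 at the transition state of the one-seven hydrogen shift to EZ-alkenes path.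

Each path ends at its own product, and the reaction energy in electronic energy between the separate, relaxed molecules of the two sides at ωB97M-V/def2-TZVP//B3LYP-D3(BJ)/def2-SVP in the gas phase on the one-seven hydrogen shift to EZ-alkenes path, -2.3 kcal/mol, is lower than that on the one-five hydrogen shift to Z-alkene path, 2.5 kcal/mol. A second pair of barriers comes from the method that supplied the geometries: the barrier in electronic energy above the reactant at its lowest located minimum at B3LYP-D3(BJ)/def2-SVP in the gas phase on the one-seven hydrogen shift to EZ-alkenes path, 19.8 kcal/mol, is lower than that on the one-five hydrogen shift to Z-alkene path, 37.7 kcal/mol.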